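Which bonds have to be made and broken in the step `C/[N:9]=[N+:8](\C)[N-:3]C1CCC1.Cl[C:5]#[CH:1]>>C[N:9]1[N:8](C)[N:3](C2CCC2)[C:5](Cl)=[CH:1]1`, and what stands at the reacting atoms?

As drawn, from left to right, this step is a 1,3-dipolar cycloaddition of an azimine to an alkyne.

Two bonds have to be made, N9-C1 and N3-C5, and none has to be broken outright. N9-N8, a double bond in the azimine, drops to a single bond, and C1-C5, a triple bond in the alkyne, is a double bond in the product. The azimine is an open chain of three nitrogens: N9 carries a methyl group, N8 in the middle carries a methyl group and the formal positive charge, and N3 carries a cyclobutyl group and the formal negative charge. The alkyne has two carbons, with a chlorine atom on C5 and a hydrogen atom on C1. The product is a five-membered ring of three nitrogens and two carbons, closed in the sequence N9, N8, N3, C5, C1. N8 and N3 are neutral in the product.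

A reaction energy is the difference between the separate, relaxed molecules of the two sides; one set of geometries, optimised at B3LYP-D3(BJ)/def2-SVP, serves both levels; all energies are electronic energies in the gas phase. This step's reaction energy reads -52.8 kcal/mol at B3LYP/def2-SVP and -61.0 kcal/mol at B3LYP-D3(BJ)/def2-SVP, a shift of -8.2 kcal/mol. Over 413 counted steps of this class, the median shift is -8.1 kcal/mol, with eight of ten between -9.8 kcal/mol and -6.8 kcal/mol; this step, one of those counted, lies inside that span. As to a further step of the class, the reaction energy at B3LYP-D3(BJ)/def2-SVP is estimated as the one at B3LYP/def2-SVP less 8.1 kcal/mol; the margin is 1.7 kcal/mol, as far as that span reaches from the median; that margin is on the change of level alone. This step by the rule: -52.8 kcal/mol less 8.1 kcal/mol comes to -60.9 kcal/mol; the value computed at B3LYP-D3(BJ)/def2-SVP is -61.0 kcal/mol, 0.1 kcal/mol away, inside the margin.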